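A: How far does the barrier of one step differ from one level of theory to another?

B: Let us take a concrete step, `COC(=O)C[C:3]#[N+:9][N-:7][C:2](C(C)(C)C)=[O:6]>>COC(=O)C[c:3]1[n:9][n:7][c:2](C(C)(C)C)[o:6]1`. C3 carries a methylene group, and that methylene carries the methyl ester group. C3 is triply bonded to N9, which bears the formal plus charge; N7 bears the formal minus charge and links N9 to C2. C2 carries the tert-butyl group and is doubly bonded to O6. One new bond forms, C3-O6, and the product has a five-membered ring of C3, N9, N7, C2 and O6. As drawn, from left to right, this step is a ring closure of an N-acyl nitrile imine to a 1,3,4-oxadiazole.

The saddle point and the minima on both sides were optimised at B3LYP-D3(BJ)/def2-SVP in gas phase, and each of the other levels here is a single point on those structures. Two questions stand open. How high is the barrier at the level of the geometry? And what does each other level give for the barrier and the reaction energy on those same structures?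

Unless the sentence names something else, read every energy as electronic energy at B3LYP-D3(BJ)/def2-SVP in the gas phase and every barrier as measured from the reactant at its lowest located minimum. For this saddle point, the calculation finds a barrier of 6.6 kcal/mol above the reactant at its lowest located minimum, in electronic energy at B3LYP-D3(BJ)/def2-SVP in the gas phase. The step as a whole has a reaction energy that comes to -34.3 kcal/mol between the reactant and the product, each at its lowest located minimum, in electronic energy at B3LYP-D3(BJ)/def2-SVP in the gas phase.

Now take the other levels by name, one basis set after another. The opening single point brings a barrier of 7.5 kcal/mol above the reactant at its lowest located minimum, in electronic energy at B3LYP/def2-SVP//B3LYP-D3(BJ)/def2-SVP in the gas phase. The two ends of the step show a reaction energy that comes to -33.3 kcal/mol between the reactant and the product, each at its lowest located minimum, in electronic energy at B3LYP/def2-SVP//B3LYP-D3(BJ)/def2-SVP in the gas phase. In electronic energy in the gas phase, the change from B3LYP-D3(BJ)/def2-SVP to B3LYP/def2-SVP//B3LYP-D3(BJ)/def2-SVP moves the barrier, counted from the reactant at its lowest located minimum, by 0.9 kcal/mol: the two values count as about the same.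

Keep the functional and change the basis set, and the saddle point has a barrier of 5.7 kcal/mol above the reactant at its lowest located minimum, in electronic energy at B3LYP/6-31G(d)//B3LYP-D3(BJ)/def2-SVP in the gas phase. For the ends of the step there is a reaction energy that comes to -37.3 kcal/mol between the reactant and the product, each at its lowest located minimum, in electronic energy at B3LYP/6-31G(d)//B3LYP-D3(BJ)/def2-SVP in the gas phase. In electronic energy in the gas phase, the change from B3LYP-D3(BJ)/def2-SVP to B3LYP/6-31G(d)//B3LYP-D3(BJ)/def2-SVP moves the barrier, counted from the reactant at its lowest located minimum, by 0.9 kcal/mol: the two values count as about the same.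

Another functional comes next, with two basis sets in turn. With the first of them, the saddle point has a barrier of 7.1 kcal/mol above the reactant at its lowest located minimum, in electronic energy at M06-2X/6-31G(d)//B3LYP-D3(BJ)/def2-SVP in the gas phase. The step then shows a reaction energy that comes to -43.7 kcal/mol between the reactant and the product, each at its lowest located minimum, in electronic energy at M06-2X/6-31G(d)//B3LYP-D3(BJ)/def2-SVP in the gas phase. In electronic energy in the gas phase, the change from B3LYP-D3(BJ)/def2-SVP to M06-2X/6-31G(d)//B3LYP-D3(BJ)/def2-SVP moves the barrier, counted from the reactant at its lowest located minimum, by 0.5 kcal/mol: the two values count as about the same.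

With the second basis set, the calculation yields a barrier of 7.5 kcal/mol above the reactant at its lowest located minimum, in electronic energy at M06-2X/6-311+G(d,p)//B3LYP-D3(BJ)/def2-SVP in the gas phase. Reactant and product stand apart by a reaction energy that comes to -40.6 kcal/mol between the reactant and the product, each at its lowest located minimum, in electronic energy at M06-2X/6-311+G(d,p)//B3LYP-D3(BJ)/def2-SVP in the gas phase. In electronic energy in the gas phase, the change from B3LYP-D3(BJ)/def2-SVP to M06-2X/6-311+G(d,p)//B3LYP-D3(BJ)/def2-SVP moves the barrier, counted from the reactant at its lowest located minimum, by 0.9 kcal/mol: the two values count as about the same.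

One level remains. Its single point brings a barrier of 6.4 kcal/mol above the reactant at its lowest located minimum, in electronic energy at ωB97X-D/def2-TZVP//B3LYP-D3(BJ)/def2-SVP in the gas phase. Its two ends show a reaction energy that comes to -40.6 kcal/mol between the reactant and the product, each at its lowest located minimum, in electronic energy at ωB97X-D/def2-TZVP//B3LYP-D3(BJ)/def2-SVP in the gas phase. In electronic energy in the gas phase, the change from B3LYP-D3(BJ)/def2-SVP to ωB97X-D/def2-TZVP//B3LYP-D3(BJ)/def2-SVP moves the barrier, counted from the reactant at its lowest located minimum, by 0.2 kcal/mol: the two values count as about the same.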